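`CC(N)(C[CH:3](C)C)[C:1](C)=[O:2]`

The bonds at stake, C3-C1, O2-H3, C3-H3 and C1-O2, carry their carbon and oxygen labels in the reaction `CC(N)(C[CH:3](C)C)[C:1](C)=[O:2]>>CC1(N)C[C:3](C)(C)[C:1]1(C)[OH:2]`; H3 is the hydrogen that starts on C3. The class of this step gathers steps that start from one molecule, drawn from two public data sets and recomputed at one level, in each of which, as here, a carbon-carbon bond forms, a hydrogen-oxygen bond forms, a carbon-hydrogen bond breaks and a carbon-oxygen double bond becomes a single bond. For the class it counts which bonds change and which of them share an atom, nothing else in the molecule; no member has more than 10 non-hydrogen atoms. The reactant `C[C:1](=[O:2])C(C)(N)C[CH:3](C)C` is an open-chain amino ketone with no ring, and its main chain runs over six carbons. C1 is the carbonyl carbon: it is double-bonded to O2 and bears a methyl group. On its other side C1 is joined to a quaternary carbon that carries a methyl group and an amino group. From that carbon the chain passes through one methylene group to C3, which lies three bonds from C1. C3 is a tertiary carbon that bears two methyl groups and a single hydrogen, H3. O2 carries no hydrogen in the reactant. The step begins and ends in one molecule, and two bonds form in it. C3-H3 breaks, and H3 ends on oxygen as O2-H3 forms. C3-C1 forms between the tertiary carbon and the carbonyl carbon, and C1-O2 drops to a single bond. At the saddle point the reacting atoms C1, O2, H3 and C3 make up a ring of four atoms. The product `C[C:3]1(C)CC(C)(N)[C:1]1(C)[OH:2]` holds a new four-membered carbocycle, closed by C3-C1. In it C1 bears a hydroxyl group and a methyl group, and C3 bears two methyl groups and no hydrogen. In this class one molecule passes through the saddle point; level, geometries and harmonic frequencies: B3LYP-D3(BJ)/def2-SVP, gas phase; both barriers count from the minimum at the reactant end of the path. The energy that vibrations keep at absolute zero, the zero-point energy, differs between starting point and saddle point: that difference is added to the electronic barrier. This step's barrier goes from 86.1 kcal/mol in electronic energy to 82.5 kcal/mol with zero-point energy: by -3.6 kcal/mol. Among 96 steps of this class the correction runs from -4.5 kcal/mol to -2.6 kcal/mol in four cases of five, with -3.5 kcal/mol as its median; the step told here lies inside that range. The rule to carry over: electronic barrier less 3.5 kcal/mol gives the barrier with zero-point energy, within 1.0 kcal/mol for at least four in five counted steps. Here: 86.1 kcal/mol less 3.5 kcal/mol leaves 82.6 kcal/mol, against 82.5 kcal/mol computed: 0.1 kcal/mol apart, inside the margin.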